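The job in `O=C[C:9](C[O:8][CH:5]=O)=[O:7]>>O=C[C:9]1([O:7][CH:5]=O)C[O:8]1` is to make C9-O8 and C5-O7 and to break C5-O8. A class here gathers steps in which the same bonds change; in this step two carbon-oxygen bonds form, a carbon-oxygen bond breaks and a carbon-oxygen double bond becomes a single bond; its fellow members are steps that start from one molecule, from two public data sets, recomputed here. For the class it counts which bonds change and which of them share an atom, nothing else in the molecule; no member has more than 10 non-hydrogen atoms.

The starting molecule is a three-carbon chain with a formate ester at one end. The chain runs from an aldehyde group through C9, a ketone carbon with O7 as its carbonyl oxygen, to a methylene carbon that carries O8. O8 is the ester oxygen, the link from that methylene carbon to C5. C5 is the formyl carbon and bears one hydrogen and a doubly bonded oxygen. Only the methylene carbon separates C9 from O8, and C5 and O7 are the two ends of a five-atom stretch: C5, O8, the methylene carbon, C9 and O7. C9-O7 drops to a single bond. What is new in the product is a three-membered ring of C9, O8 and the methylene carbon, an epoxide, and C9 now bears O7 as the oxygen of a formate ester, beside the aldehyde group. At the saddle point the reacting atoms C5, O7, C9 and O8 form a ring of four atoms.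

Gas phase, electronic energies, barriers from the minimum at the reactant end of the path; the geometries come from B3LYP-D3(BJ)/def2-SVP. At M06-2X/def2-TZVP this step's barrier is 62.3 kcal/mol, at ωB97M-V/def2-TZVP 59.5 kcal/mol: a move by -2.8 kcal/mol. Its class, 72 steps computed alike, has a median of -3.0 kcal/mol for that change, with eight of ten from -3.9 kcal/mol to -2.4 kcal/mol: this step lies inside that span. For a next step of this class computed alike, add the class's median to its barrier at M06-2X/def2-TZVP and allow 0.9 kcal/mol either way for the barrier at ωB97M-V/def2-TZVP: it held in eight of ten or more of these steps. If nothing is added, this step's barrier at M06-2X/def2-TZVP is 2.8 kcal/mol off the one at ωB97M-V/def2-TZVP; the sum with the median, 59.3 kcal/mol, is 0.2 kcal/mol off, within the allowance. This step is itself among the 72 steps counted.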